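Start with what sits on the ring in `O=[C:9]1[CH2:2][CH2:6][N:3]1C(F)F>>O=[C:9]=[N:3]C(F)F.[CH2:2]=[CH2:6]`. The reactant, `O=[C:9]1[CH2:2][CH2:6][N:3]1C(F)F`, is a four-membered lactam. Going round the ring, C9 is the carbonyl carbon and bears the oxygen. Next to it stands N3, the ring nitrogen, and N3 carries the difluoromethyl group: one carbon with two fluorines and one hydrogen. C2 and C6 are the two methylene carbons, with two hydrogens each and no other substituent. C2 is bonded to C9, C6 is bonded to N3, and C2-C6 is the bond between them. N3-C9 is the amide bond of the ring. The carbonyl oxygen therefore sits directly on a reacting atom, and the fluorines sit one carbon away from N3.

Now read the right side of the arrow. There are two molecules there. The isocyanate `O=[C:9]=[N:3]C(F)F` holds C9 and N3, with the oxygen and the difluoromethyl group still in place. Ethene, `[CH2:2]=[CH2:6]`, holds C2 and C6. No hydrogen and no fluorine changes its carbon anywhere in the reaction.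

The labels tell what has to happen. C2-C9 breaks and C6-N3 breaks, so the ring comes apart into two fragments. C2-C6 rises to a double bond, and N3-C9 rises to a double bond. C9 ends up with two double bonds, one to oxygen and one to N3. Each of the four ring bonds changes: the two that break stand opposite each other across the ring, and so do the other two.

How high is the barrier to this cleavage, and how far does the figure differ from one setting to another?

Each number in a solvent rests on single points at the gas-phase geometries, in electronic energy at B3LYP-D3(BJ)/def2-SVP, and is set against the gas phase; the barrier is counted from the minimum at the reactant end of the path; up to 0.5 kcal/mol counts as about the same. The calculation puts a barrier of 56.5 kcal/mol in the gas phase on this cleavage. In acetonitrile the conductor-like model lowers the barrier by 0.8 kcal/mol and SMD lowers it by 0.4 kcal/mol: the second counts as about the same as in the gas phase. In toluene the conductor-like model lowers the barrier by 0.4 kcal/mol and SMD raises it by 0.5 kcal/mol: both count as about the same as in the gas phase. Acetonitrile and toluene leave the barrier about where the other does, 0.4 kcal/mol apart, both in the conductor-like model. The charges are IAO charges. The labelled atoms are the four ring atoms as drawn, C2, C6, C9 and N3: at them C2-C9 and C6-N3 break, and C2-C6 and N3-C9 rise to double bonds. Signs aside, the labelled atoms bear 0.22 e more charge at the transition state than at the reactant end of the path. Of every 100 steps computed alike whose labelled atoms bear over 0.10 e more charge, signs aside, at the transition state, acetonitrile in the conductor-like model lowers the barrier in 73, leaves it about the same in 20 and raises it in 7: this step is one of the 73 with the lower barrier; in SMD acetonitrile leaves this step's barrier about the same.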